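In `C[OH:3].[H]/N=[C:6](\C)[CH:2]=C>>[H]/N=[C:6](\C)[O:3]C.C=[CH2:2]`, the bonds H3-C2 and O3-C6 have to be made, and O3-H3 and C6-C2 have to be broken. Sorted by what happens to the bonds, this step stands with steps that start from two molecules, from a public data set, recomputed alike, in which likewise a carbon-hydrogen bond forms, a carbon-oxygen bond forms, a carbon-carbon bond breaks and a hydrogen-oxygen bond breaks. Of a structure only the changing bonds, and which of them have an atom in common, decide on membership; 10 non-hydrogen atoms is the largest member's size. Methanol, `C[OH:3]`, carries H3 and a methyl group on O3. The second molecule, `[H]/N=[C:6](\C)[CH:2]=C`, is an imine with a hydrogen on its nitrogen. Its C6 carries the double bond to that nitrogen, a methyl group and a single bond to C2. C2 carries one hydrogen and a double bond to a terminal methylene carbon, making it the inner carbon of a vinyl group on C6. H3 passes from O3 to C2, and O3 takes the place of C2 on C6 in the same step. At the saddle point the reacting atoms O3, H3, C2 and C6 form a ring of four atoms. The products are `[H]/N=[C:6](\C)[O:3]C`, whose C6 now bears a methoxy group, the methyl group and the double bond to nitrogen, and ethene, `C=[CH2:2]`, whose C2 now bears the former H3 beside its own hydrogen. Electronic energies in the gas phase, barriers from the separated molecules; both levels on geometries from B3LYP-D3(BJ)/def2-SVP. The barrier of this step: 81.2 kcal/mol at M06-2X/def2-TZVP; 80.7 kcal/mol at ωB97M-V/def2-TZVP; the move, -0.5 kcal/mol. The class's own record, 69 steps computed alike: a median move of -0.3 kcal/mol, eight of ten from -1.3 kcal/mol to +0.2 kcal/mol: this step lies inside that span. The class's median move is small, -0.3 kcal/mol, so it is the allowance that counts; for a next step of this class computed alike, add the class's median to its barrier at M06-2X/def2-TZVP and allow 1.0 kcal/mol either way for the barrier at ωB97M-V/def2-TZVP: in the class itself that held for eight of ten or more of the steps. Taken as it is, this step's barrier at M06-2X/def2-TZVP misses the one at ωB97M-V/def2-TZVP by 0.5 kcal/mol; with the median added the sum reads 80.9 kcal/mol and misses by 0.2 kcal/mol: within the allowance. This step belongs to the 69 steps counted.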